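How does this tetrazole with its propyl and phenyl groups come apart, how high is the barrier, and where along the way do the ring bonds go?

Let us start with what the drawing gives you: `CCC[n:4]1[n:8][n:5][c:6](-c2ccccc2)[n:3]1`. The ring has five atoms, four nitrogens and one carbon, in the order N4, N8, N5, C6, N3. The propyl group sits on N4 and the phenyl group sits on C6. N8, N5 and N3 carry no substituent. So each group stands on an atom at one end of a bond that breaks: N4 belongs to N4-N8, and C6 belongs to C6-N5.

Now look at the whole step: `CCC[n:4]1[n:8][n:5][c:6](-c2ccccc2)[n:3]1>>CCC[N-:4][N+:3]#[C:6]c1ccccc1.[N:8]#[N:5]`. Read from left to right, two ring bonds break, C6-N5 and N4-N8. N8 and N5 leave as a molecule of dinitrogen, drawn with a triple bond. The other fragment keeps N4, N3 and C6 in a chain. N4 bears the propyl group and a minus charge, N3 bears a plus charge, and C6 is drawn triply bonded to N3, with the phenyl group still in place.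

The step drawn here, read from left to right, is a loss of dinitrogen from a 2,5-disubstituted tetrazole to a nitrile imine.

Before any number, try what the structures alone can offer. The forecaster reasoned that the ring would be costly to open even with dinitrogen as the leaving group. It thought the single bond N4-N8 would be the weak one. It reasoned that N4 could stabilise its new lone pair by conjugation into the forming dipole. N8 could meanwhile begin its triple bond with N5. C6-N5 was thought to be the stronger ring bond, and its rupture should wait until the triple bond between C6 and N3 had started to develop. The forecaster concluded that N4-N8 would change earlier than C6-N5. It pictured both changes within one transition state with no intermediate, so the path should run in one stage. It argued that the ring's stabilisation would be largely lost before the new triple bond of dinitrogen and the conjugation of the nitrile imine could compensate. The transition state should then lie midway along the path.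

Now let the calculation answer, and let us settle how its numbers are counted. Barriers are counted from the minimum at the reactant end of the path; unless something else is named they are given in electronic energy, in the gas phase, at B3LYP-D3(BJ)/def2-SVP. For the bonds, by bond order is meant the Wiberg bond order in the IAO basis, by charge the IAO charge.

Walk along the path with your eye on C6-N5 and N4-N8, the two bonds that break. Here is a stop on the climb.

At 24% of the stretch of the path in which the bonds change the electronic energy at B3LYP-D3(BJ)/def2-SVP in the gas phase is 29.1 kcal/mol above the minimum at the reactant end of the path, with C6-N5 at 1.41 Å (bond order 1.12), N4-N8 at 1.81 Å (0.76).

Where on the path does the summit come? The transition state comes at 56% of the stretch of the path in which the bonds change.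

And how high is that summit? The climb to it is a barrier in electronic energy above the minimum at the reactant end of the path at B3LYP-D3(BJ)/def2-SVP in the gas phase that comes to 44.3 kcal/mol. Beside it stands a barrier in electronic energy above the minimum at the reactant end of the path at ωB97M-V/def2-TZVP//B3LYP-D3(BJ)/def2-SVP in the gas phase that comes to 52.2 kcal/mol.

You can now go back through your list of questions. On the height of the barrier, the blind forecast of 42.0 kcal/mol for the barrier in electronic energy above the minimum at the reactant end of the path at B3LYP-D3(BJ)/def2-SVP in the gas phase was 2.3 kcal/mol too low. As for the place of the summit, the blind forecast that the transition state would be central does not hold: judged by how far the bond changes have come, the transition state is late. The forecast that the path would run in one stage holds: the path runs in one stage. That leaves the sequence of the two ring bonds: the forecast that N4-N8 would change before C6-N5 along the path has the numbers leaning in its favour: they put N4-N8 ahead at the stop on the climb, though not by enough on every measure for a firm call.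

Now go past the summit with the same two bonds in view. How far apart do their atoms stand at the last point of the stretch?

At 98% of the stretch of the path in which the bonds change the electronic energy at B3LYP-D3(BJ)/def2-SVP in the gas phase is 32.6 kcal/mol above the minimum at the reactant end of the path, with C6-N5 at 2.42 Å (bond order 0.08), N4-N8 at 2.54 Å (0.08). The point at 98% of that stretch is not the path's end: its energy stands 7.0 kcal/mol above the minimum at the product end of the path. The step has a 25.6 kcal/mol reaction energy in electronic energy between the minima at the two ends of the path at B3LYP-D3(BJ)/def2-SVP in the gas phase.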